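As a bench chemist, I start with what is attached where: the nitrile oxide `FC(F)(F)[C:6]#[N+:7][O-:3]` carries a trifluoromethyl group on its carbon, C6, and the imine `N#CC[N:8]=[CH2:1]` carries a cyanomethyl group on its nitrogen, N8, while its other end, C1, is a plain methylene. The product as drawn is `N#CC[N:8]1[C:6](C(F)(F)F)=[N:7][O:3][CH2:1]1`. The step drawn here, read from left to right, is a 1,3-dipolar cycloaddition of a nitrile oxide to an imine.

In the nitrile oxide, C6 is tied to N7 by a triple bond, N7 bears a formal plus charge, and the terminal oxygen, O3, bears a formal minus charge. In the imine, N8 and C1 share a double bond. The cyano group stands one carbon away from N8 and takes no part in the bond changes, and the trifluoromethyl group stays on C6 throughout.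

Two bonds form. C6-N8 joins the nitrile oxide carbon to the imine nitrogen, and O3-C1 joins the oxygen to the methylene carbon. The N8-C1 double bond drops to a single bond, and C6-N7 drops from a triple to a double bond. O3-N7 is drawn as a single bond on both sides.

What is new in the product is a five-membered ring closed through N8, C6, N7, O3 and C1, with no formal charges drawn. In it, C6 keeps the trifluoromethyl group, N8 keeps the cyanomethyl group, and C1 is a methylene held between N8 and O3.

The geometries come from B3LYP-D3(BJ)/def2-SVP; the barriers, electronic energies in the gas phase, count from the separated molecules. This step's barrier is 13.6 kcal/mol at M06-2X/def2-TZVP and 11.9 kcal/mol at ωB97M-V/def2-TZVP: it moves by -1.7 kcal/mol. Eight of ten of the 57 steps of its class computed alike show a move between -3.3 kcal/mol and -1.6 kcal/mol, with a median of -2.5 kcal/mol: this step lies inside that span. A next step of this class computed alike: its barrier at M06-2X/def2-TZVP plus the class's median, give or take 0.9 kcal/mol, is what to expect at ωB97M-V/def2-TZVP: it held in eight of ten or more of these steps. For this step the sum is 11.1 kcal/mol and the barrier at ωB97M-V/def2-TZVP 11.9 kcal/mol: 0.8 kcal/mol apart, within the allowance; without the median added the miss is 1.7 kcal/mol; this step is itself among the 57 steps counted.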